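`COC(=O)[N-:1][N+:3](C)=[CH2:2].CC(=O)N[CH:5]=[CH2:8]`

I look at the groups first. In the first molecule a methyl ester group sits on N1, which carries the negative charge. Next to it stands N3, with a methyl group and the positive charge, double-bonded to the methylene C2. In the second molecule an acetamido group sits on C5, and C8 is a bare methylene end. I write the step down: `COC(=O)[N-:1][N+:3](C)=[CH2:2].CC(=O)N[CH:5]=[CH2:8]>>COC(=O)[N:1]1[N:3](C)[CH2:2][C@@H:5](NC(C)=O)[CH2:8]1`.

C2-C5 forms. N1-C8 forms in the same step. C2-N3 drops to a single bond, and C5-C8 drops to a single bond. The product is a five-membered ring.

The step drawn here, read from left to right, is a 1,3-dipolar cycloaddition of an azomethine imine to an alkene.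

What should the climb cost? The forecaster reasoned that the ester group would pull charge out of the dipole. It reasoned that the amide nitrogen would push electron density into the alkene. The forecaster thought the acyl group would stabilise the dipole. It also thought the new nitrogen-carbon bond would be weaker than a carbon-carbon one. The forecaster inferred a barrier from these points.

And the reaction energy? The forecaster argued that two pi bonds would be traded for two new single bonds and a ring. It thought the conjugation of the amide with the alkene would be lost, and it thought the delocalization of the dipole would be lost too. The forecaster inferred a reaction energy from this balance.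

Now I commit to a convention. Here the level is ωB97M-V/def2-TZVP//B3LYP-D3(BJ)/def2-SVP in the gas phase, energies are told in electronic energy and a barrier is measured from the separated molecules, save where something else is named.

The saddle point has the endo shape. The bare climb comes out as a barrier that comes to 7.4 kcal/mol in electronic energy above the separated molecules at ωB97M-V/def2-TZVP//B3LYP-D3(BJ)/def2-SVP in the gas phase. On its height: the blind forecast of 12.0 kcal/mol for the barrier in electronic energy above the separated molecules at ωB97M-V/def2-TZVP//B3LYP-D3(BJ)/def2-SVP in the gas phase turned out 4.6 kcal/mol too high.

I go through the kinds of energy one at a time. Zero-point energy comes next, with a barrier that comes to 8.9 kcal/mol in electronic energy with zero-point energy above the separated molecules at ωB97M-V/def2-TZVP//B3LYP-D3(BJ)/def2-SVP in the gas phase. Enthalpy brings a barrier that comes to 8.3 kcal/mol in enthalpy above the separated molecules at ωB97M-V/def2-TZVP//B3LYP-D3(BJ)/def2-SVP in the gas phase. With free energy I reach a barrier that comes to 22.1 kcal/mol in free energy (harmonic, 1 atm) above the separated molecules at ωB97M-V/def2-TZVP//B3LYP-D3(BJ)/def2-SVP in the gas phase. I treat the low modes next and arrive at a barrier that comes to 22.9 kcal/mol in free energy (low modes after Grimme, 1 atm) above the separated molecules at ωB97M-V/def2-TZVP//B3LYP-D3(BJ)/def2-SVP in the gas phase.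

The standard state is the reference concentration, or pressure, assigned to each molecule in a free energy. I switch it and get a barrier that comes to 20.2 kcal/mol in free energy (harmonic, 1 M) above the separated molecules at ωB97M-V/def2-TZVP//B3LYP-D3(BJ)/def2-SVP in the gas phase. With the low modes after Grimme I note a barrier that comes to 21.0 kcal/mol in free energy (low modes after Grimme, 1 M) above the separated molecules at ωB97M-V/def2-TZVP//B3LYP-D3(BJ)/def2-SVP in the gas phase.

Now the zero. The two molecules can form a complex, and the count can start there. From that minimum I count a barrier that comes to 19.5 kcal/mol in electronic energy above the complex of the two partners at ωB97M-V/def2-TZVP//B3LYP-D3(BJ)/def2-SVP in the gas phase. For the free energy from the same zero I write a barrier that comes to 21.3 kcal/mol in free energy (low modes after Grimme, 1 atm) above the complex of the two partners at ωB97M-V/def2-TZVP//B3LYP-D3(BJ)/def2-SVP in the gas phase.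

How far apart do the two zeros lie? Counted from the complex of the two partners the barrier in electronic energy at B3LYP-D3(BJ)/def2-SVP in the gas phase is 15.7 kcal/mol higher than counted from the separated molecules. The depth of the complex is no sharp number here: in a double-zeta basis close partners borrow each other's basis functions, and that lowers both the complex and the transition state by a few kcal/mol against the separated molecules.

Now to where the step leads. The path ends with a reaction energy that comes to -35.9 kcal/mol in electronic energy between the minima at the two ends of the path at ωB97M-V/def2-TZVP//B3LYP-D3(BJ)/def2-SVP in the gas phase. I also note a reaction energy that comes to -29.2 kcal/mol in electronic energy between the minima at the two ends of the path at B3LYP-D3(BJ)/def2-SVP in the gas phase. I finish with a reaction energy that comes to -50.4 kcal/mol in electronic energy between the separate, relaxed molecules of the two sides at ωB97M-V/def2-TZVP//B3LYP-D3(BJ)/def2-SVP in the gas phase. The blind forecast of -38.0 kcal/mol for the reaction energy in electronic energy between the separate, relaxed molecules of the two sides at ωB97M-V/def2-TZVP//B3LYP-D3(BJ)/def2-SVP in the gas phase turned out 12.4 kcal/mol too high.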